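`CC[C:6]#[N+:3][N-:7]C.OC[C:1]#[CH:4]>>CC[c:6]1[n:3][n:7](C)[c:1](CO)[cH:4]1`

`CC[C:6]#[N+:3][N-:7]C.CCO[C:1]#[CH:4]>>CCO[c:1]1[n:7](C)[n:3][c:6](CC)[cH:4]1`

Each of the two reactions drawn here, read from left to right, is a 1,3-dipolar cycloaddition of a nitrile imine to an alkyne.

The single change lies on alkyne carbon C1: the hydroxymethyl member bears there a hydroxymethyl group, attached through its carbon, and the ethoxy member an ethoxy group, attached through its oxygen. The other partner is the same molecule in both reactions, a nitrile imine with an ethyl group on C6 and a methyl group on N7. Its atoms C6, N3 and N7 stand in a row, with a triple bond drawn between C6 and N3, a formal positive charge on N3 and a formal negative charge on N7. Two bonds form in each reaction: C6-C4 joins one end of the nitrile imine to the alkyne's hydrogen-bearing carbon, and N7-C1 joins the other end to the substituted carbon. No bond breaks in the drawing; the triple bonds C6-N3 and C4-C1 stand as ring bonds in the products. The changed group therefore sits on an atom that gains a bond. Each product is a pyrazole, a five-membered ring of C6, N3, N7, C1 and C4, with the ethyl group on C6, the methyl group on N7, one hydrogen on C4 and the changed group on C1.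

The energies at both levels rest on the geometries optimised at B3LYP-D3(BJ)/def2-SVP; electronic energy and the gas phase apply to every barrier here; a barrier means, for both members, the height above the separated molecules; which barrier is the lower is said only for gaps over 1.0 kcal/mol. At M06-2X/def2-TZVP the barrier is 3.8 kcal/mol for the hydroxymethyl member and 8.7 kcal/mol for the ethoxy member; between the two lies a gap of 4.9 kcal/mol, the hydroxymethyl member being the lower. At ωB97M-V/def2-TZVP one finds a barrier of 2.5 kcal/mol for the hydroxymethyl member and of 7.1 kcal/mol for the ethoxy member: the hydroxymethyl member has the lower barrier, by 4.6 kcal/mol. From M06-2X/def2-TZVP to ωB97M-V/def2-TZVP the hydroxymethyl member's barrier moves by -1.3 kcal/mol and the ethoxy member's by -1.6 kcal/mol; taken as the ethoxy member's barrier less the hydroxymethyl member's, the gap is +4.9 kcal/mol at M06-2X/def2-TZVP and +4.6 kcal/mol at ωB97M-V/def2-TZVP, a move of 0.3 kcal/mol. For the 171 pairs counted in this class, which 185 reactions make up, barriers move by 1.5 kcal/mol in the median, gaps by 0.2 kcal/mol, each taken without its sign; in eight of ten pairs the gap moves by 0.5 kcal/mol at most; 95 of the pairs have a gap that is called at M06-2X/def2-TZVP: at ωB97M-V/def2-TZVP the order is kept in 88 of these, turned round in none and too close to call in 7; this pair is one of those counted. For a further pair of this class, the gap at M06-2X/def2-TZVP carries over to ωB97M-V/def2-TZVP as it is, within 0.5 kcal/mol in eight cases of ten; the barriers themselves move at least twice as far: 1.5 kcal/mol in the median against 0.2 kcal/mol; how true either level is lies outside these numbers. The gap of this pair moves by 0.3 kcal/mol, which lies within the 0.5 kcal/mol that covers eight cases of ten; the pair's order holds: the hydroxymethyl member has the lower barrier at M06-2X/def2-TZVP and at ωB97M-V/def2-TZVP.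

How often such an estimate holds was counted on some computed cases of the class; for further cases it may hold less often.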